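We put the step on the board and look at what sits on the reacting atoms: `CC(=O)/[CH:4]=[N+:3](/C)[O-:1].C[C:8]#[C:2]C>>CC(=O)[C@@H:4]1[N:3](C)[O:1][C:2](C)=[C:8]1C`. C4 bears an acetyl group and a hydrogen. N3 bears a methyl group and the positive formal charge, and O1 carries the negative one. C2 and C8 are the two ends of the triple bond, and each bears a methyl group. The step drawn here, read from left to right, is a 1,3-dipolar cycloaddition of a nitrone to an alkyne. Two bonds form, C4-C8 and O1-C2, and the product is a ring of five atoms: O1, N3, C4, C8 and C2. C4-N3 drops to a single bond, and the triple bond C8-C2 ends as the double bond of the ring. The transition state we follow is the one in which the acetyl carbonyl group is s-trans to the reacting C4-N3 double bond.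

What might we make of this from the structures alone? The forecaster reasoned that the acetyl group on C4 would lower the empty orbital of the nitrone. It reasoned that the two methyl groups would raise the filled orbital of the alkyne, and that they would have to pass close to the groups on the nitrone. It expected the s-trans arrangement to be comfortable, and it reasoned that the unpolarized alkyne and the entropy lost on approach would push the barrier up. For the whole step the forecaster reasoned that two new sigma bonds would replace two pi bonds. It expected the step to run downhill, and it reasoned that a triple bond was a poor use of electrons.

Before any energy we fix the convention: here the level is ωB97M-V/def2-TZVP//B3LYP-D3(BJ)/def2-SVP in the gas phase, energies are told in electronic energy and a barrier is measured from the separated molecules, save where something else is named. How high is the saddle point? The calculation gives a barrier of 13.1 kcal/mol in electronic energy above the separated molecules at ωB97M-V/def2-TZVP//B3LYP-D3(BJ)/def2-SVP in the gas phase. The blind forecast of 15.0 kcal/mol for the barrier in electronic energy above the separated molecules at ωB97M-V/def2-TZVP//B3LYP-D3(BJ)/def2-SVP in the gas phase lies 1.9 kcal/mol over the calculated value and counts as a hit.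

Now we take the ladder of energies one rung at a time and meet a barrier of 14.3 kcal/mol in electronic energy with zero-point energy above the separated molecules at ωB97M-V/def2-TZVP//B3LYP-D3(BJ)/def2-SVP in the gas phase. Next comes a barrier of 13.5 kcal/mol in enthalpy above the separated molecules at ωB97M-V/def2-TZVP//B3LYP-D3(BJ)/def2-SVP in the gas phase. The next rung is the quantity that enters the rate constant. The ladder then reaches a barrier of 27.5 kcal/mol in free energy (harmonic, 1 atm) above the separated molecules at ωB97M-V/def2-TZVP//B3LYP-D3(BJ)/def2-SVP in the gas phase. The treatment of the low modes gives a barrier of 26.9 kcal/mol in free energy (low modes after Grimme, 1 atm) above the separated molecules at ωB97M-V/def2-TZVP//B3LYP-D3(BJ)/def2-SVP in the gas phase. A change of standard state brings a barrier of 25.6 kcal/mol in free energy (harmonic, 1 M) above the separated molecules at ωB97M-V/def2-TZVP//B3LYP-D3(BJ)/def2-SVP in the gas phase. The same change with the treated low modes brings a barrier of 25.0 kcal/mol in free energy (low modes after Grimme, 1 M) above the separated molecules at ωB97M-V/def2-TZVP//B3LYP-D3(BJ)/def2-SVP in the gas phase.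

Where do we start the count? The two partners can first settle into a complex, and that minimum is a second zero. From there we write a barrier of 19.3 kcal/mol in electronic energy above the complex of the two partners at ωB97M-V/def2-TZVP//B3LYP-D3(BJ)/def2-SVP in the gas phase. On the free-energy side the same zero gives a barrier of 21.4 kcal/mol in free energy (low modes after Grimme, 1 atm) above the complex of the two partners at ωB97M-V/def2-TZVP//B3LYP-D3(BJ)/def2-SVP in the gas phase. Counted from the complex of the two partners the barrier in electronic energy at B3LYP-D3(BJ)/def2-SVP in the gas phase is 8.4 kcal/mol higher than counted from the separated molecules. One caution: in a basis of this size each partner borrows the other's basis functions once the two are close, which lowers the complex and the transition state by a few kcal/mol against the separated molecules (basis-set superposition).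

Now the end of the path, at `CC(=O)[C@H]1C(C)=C(C)ON1C`. The path closes with a -43.7 kcal/mol reaction energy in electronic energy between the minima at the two ends of the path at ωB97M-V/def2-TZVP//B3LYP-D3(BJ)/def2-SVP in the gas phase. The step also carries a -38.0 kcal/mol reaction energy in electronic energy between the minima at the two ends of the path at B3LYP-D3(BJ)/def2-SVP in the gas phase. We also note a -50.0 kcal/mol reaction energy in electronic energy between the separate, relaxed molecules of the two sides at ωB97M-V/def2-TZVP//B3LYP-D3(BJ)/def2-SVP in the gas phase. The blind forecast of -38.0 kcal/mol for the reaction energy in electronic energy between the separate, relaxed molecules of the two sides at ωB97M-V/def2-TZVP//B3LYP-D3(BJ)/def2-SVP in the gas phase lies 12.0 kcal/mol over the calculated value.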